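Take the drawing and read off which groups sit on or next to the reacting atoms: `C/[CH:3]=[N+:4](/C)[O-:1].C[C:8](C(F)(F)F)=[O:2]>>C[C@@H:3]1[N:4](C)[O:1][C@:8](C)(C(F)(F)F)[O:2]1`. As drawn, from left to right, this step is a 1,3-dipolar cycloaddition of a nitrone to a carbonyl group. What do you find at the carbon end of the nitrone? C3 carries a methyl group and one hydrogen. Next to it stands N4, with a methyl group of its own and the formal positive charge, and O1, the other end of the dipole, has the formal negative charge. And the partner? It is a ketone: its carbonyl carbon C8 bears a methyl group and a trifluoromethyl group, and O2 is its carbonyl oxygen. You start with two separate molecules and you end with one. Which bonds are new on the product side? C3-O2 forms, joining the carbon of the nitrone to the oxygen of the ketone. O1-C8 forms, joining the oxygen of the nitrone to the carbon of the ketone. What is gone? The double bond of the nitrone is gone: C3-N4 drops to a single bond. The carbonyl double bond is gone too: O2-C8 drops to a single bond. The formal charges on N4 and O1 have also disappeared from the drawing. What do you have in the product? You have a five-membered ring of two carbons, two oxygens and one nitrogen. C3 and C8 are both stereocentres, and the drawing fixes the configuration at each. Energies, geometries and harmonic frequencies alike come from B3LYP-D3(BJ)/def2-SVP, gas phase; the class is one in which two molecules become one; a reaction energy here is the product side's energy less the reactant side's, taken between the separate, relaxed molecules of the two sides; each species counts as an ideal gas at 1 atm, 298.15 K. In electronic energy the reaction energy is -21.7 kcal/mol, in free energy -3.2 kcal/mol: this step's correction comes to +18.5 kcal/mol. +16.0 kcal/mol is the entropy term by itself: two freely moving molecules have become one, which trades translation and rotation for vibration; beside the entropy term stands +2.5 kcal/mol of zero-point energy and thermal enthalpy. Over 22,021 computed steps of every class in which two molecules become one (up to 28 non-hydrogen atoms), the corrections centre on a median of +18.1 kcal/mol, with four in five between +16.1 kcal/mol and +19.7 kcal/mol; a step of an unknown class can go by this: add 18.1 kcal/mol to its electronic reaction energy, give or take 2.0 kcal/mol. That margin comes from the classes counted, most of them cycloadditions, and does not hold for every class: many steps that join two molecules add only about 15 kcal/mol. In this one class 36 steps are counted: median correction +18.1 kcal/mol, four fifths of them between +17.3 kcal/mol and +18.7 kcal/mol; this step's own correction lies inside that range. For a further step of the class: add 18.1 kcal/mol to its electronic reaction energy to obtain the one in free energy; margin 0.8 kcal/mol, that range's farthest reach from its median; a margin here is on the correction alone, not on the reaction energy's own accuracy. This step by the coarser rule: -3.6 kcal/mol, against -3.2 kcal/mol from the calculation, a gap of 0.4 kcal/mol, inside that rule's margin of 2.0 kcal/mol. By the class's median, -21.7 kcal/mol plus 18.1 kcal/mol, the estimate for this step is -3.6 kcal/mol: a gap of 0.4 kcal/mol to the computed -3.2 kcal/mol, inside the class's margin of 0.8 kcal/mol; the two estimates are equally close.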